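`c1ccc([CH:8]=[N+:9]=[N-:2])cc1.CS[C:3]#[C:5]C>>CS[C:3]1=[C:5](C)[N:2]=[N:9][C@@H:8]1c1ccccc1`

`c1ccc([CH:8]=[N+:9]=[N-:2])cc1.C[C:5]#[C:3]CO>>C[C:5]1=[C:3](CO)[C@H:8](c2ccccc2)[N:9]=[N:2]1`

Taken from left to right as drawn, the one reaction is a 1,3-dipolar cycloaddition of a diazo compound to an alkyne and so is the other.

The single change between the two structures is the group on C3: a methylthio group in the methylthio member, a hydroxymethyl group in the hydroxymethyl member. On the left-hand side of both stands the same diazo compound, with a phenyl group and a hydrogen on C8 and the chain C8, N9, N2, which has a formal positive charge on N9 and a formal negative charge on N2. Beside it stands an alkyne, with the triple bond C3-C5 and a methyl group on C5. The right-hand side of each member is one molecule with a ring of five atoms: C3, C5, N2, N9 and C8. Two bonds form, C8-C3 and N2-C5, and no formal charge remains on N9 or N2. C8-N9 drops to a single bond, and C3-C5 is a double bond on the right-hand side. The changed group sits directly on C3, an atom whose bonds change, on both sides of each reaction. In the methylthio member sulfur is the atom bonded to C3, and it carries a methyl group. In the hydroxymethyl member a methylene carbon is bonded to C3, and it carries the hydroxyl group, which places the oxygen two bonds from C3.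

Either member's reaction energy is a difference between the separate, relaxed molecules of the two sides: right-hand side less left-hand side; the structures of reactants and products were optimised once, in the gas phase, and both media use them; two reaction energies within 1.0 kcal/mol of each other are too close to call; otherwise the more negative one is named as the lower; the reaction energies compared are electronic ones, from the single level B3LYP-D3(BJ)/def2-SVP. The methylthio member's reaction energy in the gas phase amounts to -51.6 kcal/mol, the hydroxymethyl member's to -51.0 kcal/mol; with a difference of 0.6 kcal/mol no lower member is named. The methylthio member has a reaction energy of -52.8 kcal/mol in a conductor-like polarizable continuum model of acetonitrile, the hydroxymethyl member one of -51.6 kcal/mol; the two differ by 1.2 kcal/mol, with the methylthio member the lower. The difference, the hydroxymethyl member's reaction energy less the methylthio member's, is what a formal exchange would cost or give: the hydroxymethyl member's reaction forwards together with the methylthio member's backwards. The step from the gas phase to the conductor-like model of acetonitrile changes the reaction energy of the methylthio member by -1.2 kcal/mol and that of the hydroxymethyl member by -0.6 kcal/mol: the difference goes from +0.6 kcal/mol to +1.2 kcal/mol, a change of 0.6 kcal/mol. Within the class (329 counted pairs from 315 reactions), by size, reaction energies shift by 1.0 kcal/mol in the median and differences change by 0.6 kcal/mol; eight in ten differences change by no more than 1.6 kcal/mol; for the 261 pairs that can be ranked in the gas phase, the ranking in the conductor-like model of acetonitrile is the same in 227, reversed in none and too close to call in 34; this pair was itself counted. In the case of one more pair from this class, the difference in the gas phase is kept as the estimate in the conductor-like model of acetonitrile, with 1.6 kcal/mol either way covering eight cases out of ten; the lower member stays the lower in 227 of 261 pairs that can be ranked; for a single reaction energy the median shift is 1.0 kcal/mol, above the difference's 0.6 kcal/mol yet under two times that; the counts compare one setting with the other and give no verdict on the continuum model. Carried over unchanged, this pair's difference would be off by 0.6 kcal/mol, within the 1.6 kcal/mol allowed; no ranking can be given in the gas phase; in the conductor-like model of acetonitrile the methylthio member is the lower.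

How often such an estimate holds was counted on some computed cases of the class; for further cases it may hold less often.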